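What happens to the barrier of the ring closure `C[C:3](=[CH2:7])[C-:8](c1cccnc1)[N+:2](C)=[CH2:6]>>C[C:3]1=[C:8](c2cccnc2)[N:2](C)[CH2:6][CH2:7]1` when you trade the 3-pyridyl group on C8 for a propyl group? Here is the partner that carries the propyl group: `C=C(C)[C-](CCC)[N+](=C)C`. Everything else in the two molecules is identical. Keep your eye on one carbon.

Read the drawing with me. What is bonded to what? C8 carries the varied group and is bonded to N2 and to C3. N2 holds the methylene carbon C6 through a double bond, and C3 holds the methylene carbon C7 through another. The formal charges are negative on C8 and positive on N2. Bring the two methylene ends together and C6-C7 forms. The product holds a five-membered ring. In the same step, N2-C6 drops to a single bond, C3-C7 drops to a single bond, and C8-C3 gains double-bond character.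

Where does the change sit, then? On C8, an atom of C8-C3 and no end of C6-C7.

Three questions are open. Does the barrier move? Does the new bond look different at the two transition states? Does the step end at a different energy?

Before any energy, you need the convention: unless something else is named, barriers are counted from the reactant at its lowest located minimum and given in electronic energy, in the gas phase, at ωB97M-V/def2-TZVP//B3LYP-D3(BJ)/def2-SVP. Take the barrier now. In the calculation, from the propyl member to the 3-pyridyl member the barrier in electronic energy above the reactant at its lowest located minimum at ωB97M-V/def2-TZVP//B3LYP-D3(BJ)/def2-SVP in the gas phase goes up by 2.0 kcal/mol, from 8.2 kcal/mol to 10.2 kcal/mol.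

Next, go to each member's transition state. A word on the bond orders you meet there: bond orders are Wiberg bond orders in the IAO basis, at B3LYP-D3(BJ)/def2-SVP. Where on the path does each saddle point stand? The transition state is early in both members. And the new bond itself? How long is C6-C7 at that point, and how much of its change in bond order has it made? The two members are about the same in the C6-C7 distance and the share of its change in bond order that C6-C7 has made, all at the transition state.

Now for the end of the path. Where does each member land once the ring has closed? In the calculation, the reaction energy in electronic energy between the reactant and the product, each at its lowest located minimum at ωB97M-V/def2-TZVP//B3LYP-D3(BJ)/def2-SVP in the gas phase for the propyl member, -51.8 kcal/mol, is lower than that for the 3-pyridyl member, -50.6 kcal/mol.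

One last look, at the barriers from the level that produced the geometries. There, the barrier in electronic energy above the reactant at its lowest located minimum at B3LYP-D3(BJ)/def2-SVP in the gas phase for the propyl member, 8.8 kcal/mol, is lower than that for the 3-pyridyl member, 11.5 kcal/mol.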